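How high is the barrier of this step in each of two kinds of calculation, and what do I allow for on a next step of its class?

Look at the groups on the reacting atoms in `CS[C:5]([O:3][C:8](C)(C)[CH:7]=[CH2:4])=[S:6]>>CS[C:5](=[O:3])[S:6][CH2:4][CH:7]=[C:8](C)C`: C5 bears a methylthio group besides O3 and S6, C8 bears two methyl groups besides O3 and C7, C7 carries one hydrogen, and C4 is a methylene end. The step drawn here, read from left to right, is a concerted [3,3] rearrangement of an O-allylic thiono compound to the S-allylic thiolo compound.

S6-C4 forms, which gives the methylene C4 a sulfur neighbour, and O3-C8 breaks, leaving C8 with its two methyl groups and C7. C8-C7 rises to a double bond, the new alkene of `CS[C:5](=[O:3])[S:6][CH2:4][CH:7]=[C:8](C)C`, and C7-C4 drops to a single bond. C5-O3 rises to a double bond and S6-C5 drops to a single bond, which makes C5 a carbonyl carbon bearing O3, S6 and the methylthio group. At the saddle point the reacting atoms form a ring of six atoms, in a boat shape.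

Electronic energies in the gas phase, barriers from the reactant at its lowest located minimum; both levels on geometries from B3LYP-D3(BJ)/def2-SVP. 17.1 kcal/mol at B3LYP-D3(BJ)/def2-SVP, 15.6 kcal/mol at B3LYP-D3(BJ)/def2-TZVP: this step's barrier moves by -1.5 kcal/mol between the two. For that change the class's median is -1.4 kcal/mol over 201 steps computed alike; eight of ten lie between -2.1 kcal/mol and -0.8 kcal/mol; this step lies inside that span. For a next step computed alike expect the barrier at B3LYP-D3(BJ)/def2-TZVP within 0.7 kcal/mol of its barrier at B3LYP-D3(BJ)/def2-SVP plus the class's median: of the steps counted, eight of ten or more bear that out. Taken as it is, this step's barrier at B3LYP-D3(BJ)/def2-SVP misses the one at B3LYP-D3(BJ)/def2-TZVP by 1.5 kcal/mol; adding the median gives 15.7 kcal/mol and leaves 0.1 kcal/mol: within the allowance. This step is one of the 201 steps counted.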